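`C1COC([C:2]#[N+:1][S-:3])O1.Fc1cccc([CH:7]=[O:4])c1`

Student: Which bonds change when these two molecules react, and what does the path between them look like?

Tutor: Two bonds have to be made, C2-O4 and S3-C7, and both can be found in the reaction as drawn: `C1COC([C:2]#[N+:1][S-:3])O1.Fc1cccc([CH:7]=[O:4])c1>>Fc1cccc([C@H:7]2[S:3][N:1]=[C:2](C3OCCO3)[O:4]2)c1`. Take your time with the labels, since every step of the story hangs on them. Read the left side atom by atom. In `[S-:3][N+:1]#[C:2]C1OCCO1` the carbon C2 is tied by a triple bond to N1, and N1 carries S3; the formal charges are plus on N1 and minus on S3. C2 also holds a ring of its own, and this ring is drawn alike on both sides. That ring has five atoms, two of them oxygen. In `[O:4]=[CH:7]c1cccc(F)c1` the carbon C7 carries a hydrogen, a double bond to O4 and a benzene ring with a fluorine on it.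

Now the right side, `Fc1cccc([C@@H:7]2[O:4][C:2](C3OCCO3)=[N:1][S:3]2)c1`. Look at which end meets which: C2, at one end of the three-atom chain, is joined to O4, and S3, at the other end, is joined to C7. The new ring runs from C7 to S3, on to N1, on to C2, on to O4 and back to C7. O4-C7 drops to a single bond. C2-N1 is drawn triple on the left and double on the right. C7 now carries S3, O4, a hydrogen and the benzene ring, and the formal charges of N1 and S3 are gone from the drawing.

As drawn, from left to right, this step is a 1,3-dipolar cycloaddition of a nitrile sulfide to a carbonyl group.

Now we can walk along the path, starting from the left side. From here on, unless the sentence names something else, read every energy as electronic energy at B3LYP-D3(BJ)/def2-SVP in the gas phase and every barrier as measured from the complex of the two partners. Charges are IAO charges and bond orders are Wiberg bond orders in the IAO basis. The path has a single stage.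

Keep your eyes on C2-O4 and S3-C7: once 25% of the stretch of the path in which the bonds change lies behind, the electronic energy at B3LYP-D3(BJ)/def2-SVP in the gas phase has come to 7.7 kcal/mol above the complex of the two partners; C2-O4 measures 2.21 Å (bond order 0.12), S3-C7 measures 2.74 Å (0.19).

Where does the transition state lie? The transition state lies at 45% of the stretch of the path in which the bonds change.

How high is it? The calculation gives a barrier that comes to 10.5 kcal/mol in electronic energy above the complex of the two partners at B3LYP-D3(BJ)/def2-SVP in the gas phase. Beside it stands a barrier that comes to 11.7 kcal/mol in electronic energy above the complex of the two partners at ωB97M-V/def2-TZVP//B3LYP-D3(BJ)/def2-SVP in the gas phase.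

How much of their change in bond order have C2-O4 and S3-C7 made at the transition state? The two forming bonds have made 34% of their change in bond order at the transition state, on average: by that measure (under 40% early, over 60% late) it is early; where it lies on the way, in per cent of the stretch, is another measure.

Look again at C2-O4 and S3-C7: once 51% of the stretch of the path in which the bonds change lies behind, the electronic energy at B3LYP-D3(BJ)/def2-SVP in the gas phase has come to 10.1 kcal/mol above the complex of the two partners; C2-O4 measures 1.85 Å (bond order 0.43), S3-C7 measures 2.55 Å (0.41).

The point at 51% of that stretch is not the path's end: its energy stands 30.6 kcal/mol above the minimum at the product end of the path. The step comes out with a -20.5 kcal/mol reaction energy in electronic energy between the minima at the two ends of the path at B3LYP-D3(BJ)/def2-SVP in the gas phase. This step's reaction energy is better taken from ωB97M-V/def2-TZVP, which on the same geometries gives -30.9 kcal/mol.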